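`CC(=O)[N-:1]/[N+:3](C)=[N:7]/C.CC(C)[C:4]#[CH:9]`

The bonds to make, N7-C9 and N1-C4, can be picked out by their labels in `CC(=O)[N-:1]/[N+:3](C)=[N:7]/C.CC(C)[C:4]#[CH:9]>>CC(=O)[N:1]1[N:3](C)[N:7](C)[CH:9]=[C:4]1C(C)C`. The step drawn here, read from left to right, is a 1,3-dipolar cycloaddition of an azimine to an alkyne. On the left stands the azimine `C/[N:7]=[N+:3](\C)[N-:1]C(C)=O`, an open chain of three nitrogens. N1 carries an acetyl group and the formal negative charge; N3, in the middle of the chain, carries a methyl group and the formal positive charge; N7 carries a methyl group and is double-bonded to N3. The other molecule is the terminal alkyne `[CH:9]#[C:4]C(C)C`: C9 is the end carbon with its one hydrogen, and C4 is the inner alkyne carbon, which carries an isopropyl group. On the right stands `CC(=O)[N:1]1[C:4](C(C)C)=[CH:9][N:7](C)[N:3]1C`, a neutral five-membered ring of three nitrogens and two carbons. The new bond N7-C9 ties the methyl-bearing end nitrogen to the hydrogen-bearing alkyne carbon, and the new bond N1-C4 ties the acetyl-bearing nitrogen to the isopropyl-bearing carbon. As drawn, no bond breaks outright. N7-N3 drops to a single bond, and the triple bond C9-C4 is a double bond in the ring. Both formal charges are gone on the product side. The geometries come from B3LYP-D3(BJ)/def2-SVP and stay the same at both levels; by reaction energy is meant the difference between the separate, relaxed molecules of the two sides; all energies are electronic energies in the gas phase. At M06-2X/def2-TZVP this step's reaction energy is -63.2 kcal/mol; at ωB97M-V/def2-TZVP it is -65.9 kcal/mol, a shift of -2.7 kcal/mol. In this class, with 413 steps counted, the shift has its median at -2.8 kcal/mol; -3.7 kcal/mol to -1.8 kcal/mol holds eight of ten; this step is among those counted and lies inside that span. For a further step of this class, its reaction energy at M06-2X/def2-TZVP less 2.8 kcal/mol stands for the one at ωB97M-V/def2-TZVP; the margin is 1.0 kcal/mol, that span's farthest reach from its median; such a margin covers the move from one level to the other and says nothing of the error left at the second. Applied to this step, the rule turns -63.2 kcal/mol into -66.0 kcal/mol (less 2.8 kcal/mol), where ωB97M-V/def2-TZVP gives -65.9 kcal/mol, 0.1 kcal/mol away, inside the margin.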